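A: On seeing `[CH:9]#[C:2][CH2:3][CH:7](C)[CH3:1]`, the forecaster thought of a fragmentation through a ring. The drawn structures allow that reading. C1, C7, C3, C2, C9 and H1 make up a ring of six atoms.

B: Go through the bonds, please.

A: C9-H1 forms. C1-H1 breaks. C7-C3 breaks. What leaves is `[CH2:1]=[CH:7]C` from the branched end and `[CH2:9]=[C:2]=[CH2:3]` from the alkyne end, with the former H1 on C9.

B: What did the forecaster make of the climb?

A: The forecaster reasoned that no separation of charge would build up in such a ring. It reasoned that the barrier would therefore depend on the bonding lost at the saddle point. The forecaster judged the cutting of a carbon-carbon bond and of a methyl carbon-hydrogen bond in the same step to be demanding. It thought the alkyne would be a reluctant taker of hydrogen and that the cumulene would be costly to build.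

B: Was anything expected to help?

A: The forecaster thought the methyl group on C7 would help slightly, since an alkyl group should stabilise the radical-like character that it pictured there.

B: And the place of the saddle point on the path?

A: The forecaster expected an uphill reaction that would push the saddle point toward the products. It reasoned that the cyclic arrangement would keep things balanced, and it guessed a central transition state.

B: Then the lengths.

A: The forecaster expected C7-C3 to be stretched beyond a normal single bond but still intact. It guessed that C9-H1 would stand roughly midway.

B: Now the geometry from the calculation. Where do the two breaking bonds start?

A: The calculation gives C7-C3 at 1.55 Å at the reactant end of the path and C1-H1 at 1.10 Å.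

B: And at the saddle point?

A: There the calculation gives 1.32 Å for C9-H1 and 1.44 Å for C1-H1 and 2.15 Å for C7-C3 at the transition state. On the two bonds to the hydrogen, C1-H1 at the transition state, 1.44 Å, is longer than C9-H1, 1.32 Å.

B: What moves in the imaginary mode?

A: The saddle point has a single imaginary frequency of 1105i cm-1. Within that mode, C1-H1 makes up 54% of the stretching of the three forming and breaking bonds in the imaginary mode, and C9-H1 makes up 43% of the stretching of the three forming and breaking bonds in the imaginary mode. For the carbon-carbon bond, C7-C3 makes up 2% of the stretching of the three forming and breaking bonds in the imaginary mode.

B: How far have the bonds changed? State the convention.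

A: Here charges are IAO charges and bond orders are Wiberg bond orders in the IAO basis, at B3LYP-D3(BJ)/def2-SVP. By that count, the three forming and breaking bonds have made 55% of their change in bond order on average at the transition state. Bond by bond, at the transition state, C9-H1, C1-H1 and C7-C3 are about equally far along.

B: Does the path have stages?

A: According to the calculation, along the path the bonds change in one stage.

B: Does H1 take on charge on its way across?

A: The calculation gives H1 with a charge of 0.13 e at the reactant end of the path and H1 with a charge of 0.16 e at the transition state.

B: Now the energies. Convention again.

A: For these, barriers are counted from the minimum at the reactant end of the path; unless something else is named they are given in electronic energy, in the gas phase, at M06-2X/def2-TZVP//B3LYP-D3(BJ)/def2-SVP. The calculation gives a 61.9 kcal/mol barrier in electronic energy above the minimum at the reactant end of the path at M06-2X/def2-TZVP//B3LYP-D3(BJ)/def2-SVP in the gas phase.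

B: And across the whole step?

A: The calculation gives a reaction energy of 23.6 kcal/mol in electronic energy between the minima at the two ends of the path at M06-2X/def2-TZVP//B3LYP-D3(BJ)/def2-SVP in the gas phase.

B: Then take the guesses one at a time. The climb?

A: On that, the blind forecast of 58.0 kcal/mol for the barrier in electronic energy above the minimum at the reactant end of the path at M06-2X/def2-TZVP//B3LYP-D3(BJ)/def2-SVP in the gas phase came out 3.9 kcal/mol too low.

B: The place of the saddle point?

A: Here the blind forecast that the transition state would be central holds: the saddle point is central.

B: The bond to hydrogen that is made?

A: For this one, the blind forecast of 1.45 Å for C9-H1 at the transition state came out 0.13 Å too long, which counts as a hit.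

B: And the carbon-carbon bond?

A: There the forecast of 2.15 Å for C7-C3 came out exactly right, which counts as a hit.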